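Let us read the board before we say anything about energies. For the acetyl member we draw `C/[N+:3]([CH2-:4])=[CH:5]/[C:2](C)=[O:10].CC(=O)N[CH:6]=[CH2:7]>>CC(=O)N[C@@H:6]1[CH2:4][N:3](C)[C@@H:5]([C:2](C)=[O:10])[CH2:7]1`, and for the hydrogen member we draw `C[N+:3](=[CH2:5])[CH2-:4].CC(=O)N[CH:6]=[CH2:7]>>CC(=O)N[C@@H:6]1[CH2:4][N:3](C)[CH2:5][CH2:7]1`. The alkene `CC(=O)N[CH:6]=[CH2:7]` is the same in both, with its acetamido group on C6. The three-atom partner is where they differ: `C/[N+:3]([CH2-:4])=[CH:5]/[C:2](C)=[O:10]` carries an acetyl group on C5, with C2 attached to C5 and O10 as its carbonyl oxygen, and `C[N+:3](=[CH2:5])[CH2-:4]` carries a hydrogen there. In both partners N3 stands in the middle with its methyl group, between C4 and C5. Two bonds form, C5-C7 and C4-C6, and a ring of five atoms closes. The group we are changing sits directly on an atom that gains a bond.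

From the structures one would expect the small hydrogen partner to be high in energy and to reach its transition state with little distortion. The forecaster reasoned that the acetyl group would delocalise the negative charge onto O10 and stabilise the reactant. It reasoned that this should also pair the partner better with the alkene. The forecaster judged that the stabilisation and the twist of the acetyl group as C5 pyramidalises would outweigh that gain. The forecaster concluded that the hydrogen member would have the lower barrier and guessed a figure for the gap.

What follows is electronic energy at ωB97M-V/def2-TZVP on geometries from B3LYP-D3(BJ)/def2-SVP in the gas phase, with each barrier counted from the separated molecules, wherever nothing else is named. The members are compared by their endo transition states, and the exo ones are left out. The blind forecast that the hydrogen member would have the lower barrier holds: the barrier in electronic energy above the separated molecules at ωB97M-V/def2-TZVP//B3LYP-D3(BJ)/def2-SVP in the gas phase for the hydrogen member, 1.9 kcal/mol, is lower than that for the acetyl member, 9.3 kcal/mol. On the margin between the two, the blind forecast of 2.0 kcal/mol for the gap by which the hydrogen member would lie below the other, both barriers taken in electronic energy above the separated molecules at ωB97M-V/def2-TZVP//B3LYP-D3(BJ)/def2-SVP in the gas phase, came out 5.4 kcal/mol too small. Put the acetyl group on C5 and the barrier in electronic energy above the separated molecules at ωB97M-V/def2-TZVP//B3LYP-D3(BJ)/def2-SVP in the gas phase of the acetyl member lies 7.4 kcal/mol above that of the hydrogen member.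

Now we go to the two transition states, and we begin with C5-C7, the new bond at the carbon that carries the group. C5-C7 at the transition state of the acetyl member, 2.36 Å, is shorter than that bond at the transition state of the hydrogen member, 2.40 Å. How far has each bond come? By bond order is meant the Wiberg bond order in the IAO basis, at B3LYP-D3(BJ)/def2-SVP. For this bond, the share of its change in bond order that C5-C7 has made at the transition state of the hydrogen member, 30%, and that at the transition state of the acetyl member, 31%, are about the same.

We move to the other end of the partner, where C4 meets C6. C4-C6 at the transition state of the hydrogen member, 2.48 Å, is longer than that bond at the transition state of the acetyl member, 2.24 Å. In terms of bond order, the share of its change in bond order that C4-C6 has made at the transition state of the acetyl member, 38%, is larger than that at the transition state of the hydrogen member, 27%.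

Now we look inside each member. In the hydrogen member, C5-C7 at the transition state of the hydrogen member, 2.40 Å, is shorter than C4-C6, 2.48 Å, and C5-C7 and C4-C6 are about equally far along at the transition state of the hydrogen member. In the acetyl member, C5-C7 at the transition state of the acetyl member, 2.36 Å, is longer than C4-C6, 2.24 Å. Along the path as a whole, the transition state is early in both members.

The step ends in the closed ring, and for that end of the path the reaction energy in electronic energy between the separate, relaxed molecules of the two sides at ωB97M-V/def2-TZVP//B3LYP-D3(BJ)/def2-SVP in the gas phase for the acetyl member, -53.7 kcal/mol, is higher than that for the hydrogen member, -72.4 kcal/mol.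

Which C4-C6 distance goes with the lower barrier in this pair?

In this pair the lower barrier in electronic energy above the separated molecules at ωB97M-V/def2-TZVP//B3LYP-D3(BJ)/def2-SVP in the gas phase goes with the longer C4-C6 distance at the transition state.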